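`[H]/N=[CH:3]\[N:1](C)/[C:7](=N/[H])[C:9](=O)O`

The bonds to be made and broken all lie among C3, N1, C7 and C9 of this reaction: `[H]/N=[CH:3]\[N:1](C)/[C:7](=N/[H])[C:9](=O)O>>C[N:1]=[C:7]=N.[H]/N=[CH:3]\[C:9](=O)O`. What changes in this step is this: a carbon-carbon bond forms, a carbon-carbon bond breaks, a carbon-nitrogen bond breaks and a carbon-nitrogen single bond becomes a double bond; the class of this step holds steps that start from one molecule, taken from two public data sets and computed anew, that share one pattern of such changes with it. For the class it counts which bonds change and which of them share an atom, nothing else in the molecule; no member has more than 10 non-hydrogen atoms. The starting molecule is one open chain built on N1, a nitrogen with three carbon neighbours: a methyl group, C3 and C7. C3 carries one hydrogen and a double bond to a nitrogen that bears a hydrogen of its own, an imine end. C7 also has a double bond to such a nitrogen, and its third neighbour is C9, the carbon of a carboxylic acid group. C9-C3 forms, C9-C7 breaks and N1-C3 breaks, while N1-C7 rises to a double bond. At the saddle point the reacting atoms form a ring of four atoms. One molecule comes apart into two. One product, `C[N:1]=[C:7]=N`, is a carbodiimide: C7 now stands between two double bonds, one to N1 and one to its imine nitrogen, and N1 has the methyl group as its other neighbour. The other product, `[H]/N=[CH:3]\[C:9](=O)O`, is a small imine acid, in which C3 bears its hydrogen, the imine nitrogen and the carboxylic acid group. Electronic energies in the gas phase, barriers from the minimum at the reactant end of the path; both levels on geometries from B3LYP-D3(BJ)/def2-SVP. +3.0 kcal/mol: by so much this step's barrier moves from B3LYP-D3(BJ)/def2-SVP, 86.1 kcal/mol, to ωB97M-V/def2-TZVP, 89.1 kcal/mol. In its class, 162 steps computed alike, the same change comes to +2.0 kcal/mol in the median and to between -2.4 kcal/mol and +4.5 kcal/mol in eight of ten: this step lies inside that span. A median move of +2.0 kcal/mol is less than the scatter around it: the allowance counts for more than the median; the barrier at ωB97M-V/def2-TZVP of a next step computed alike is estimated by its barrier at B3LYP-D3(BJ)/def2-SVP with the class's median added, give or take 4.4 kcal/mol: in the class itself that held for eight of ten or more of the steps. If nothing is added, this step's barrier at B3LYP-D3(BJ)/def2-SVP is 3.0 kcal/mol off the one at ωB97M-V/def2-TZVP; with the median added the sum reads 88.1 kcal/mol and misses by 1.0 kcal/mol: within the allowance. This step belongs to the 162 steps counted.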